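`[CoH:5]<-1(<-[C-:2]#[O+])(<-[CH2:4]=[CH:3]1CO/N=C(\C#N)C(NCC1=NO[C@H](c2ccccc2)C1)=O)(<-[P:1](C)(c1ccccc1)C)<-[C-]#[O+]`

The isoxazoline ring with its phenyl group, the amide and the cyano oxime ether stay the same on both sides of the step, and all of them hang from C3 through a methylene group: `[CoH:5]<-1(<-[C-:2]#[O+])(<-[CH2:4]=[CH:3]1CO/N=C(\C#N)C(NCC1=NO[C@H](c2ccccc2)C1)=O)(<-[P:1](C)(c1ccccc1)C)<-[C-]#[O+]>>[Co:5](<-[C-:2]#[O+])([C@@H:3](CO/N=C(/C(=O)NCC1C[C@H](ON=1)c1ccccc1)C#N)[CH3:4])(<-[C-]#[O+])<-[P:1](C)(c1ccccc1)C`. The step is a hydride shift from cobalt to the end carbon of a bound alkene. The ligands of Co5 at the start include dimethylphenylphosphine and two carbon monoxide ligands, and the alkene C3-C4 sits side-on on the same cobalt, with the long chain on C3 and C4 as its terminal methylene. The origin of the coordinates and energies is the neural network potential OrbMol v2; OrbMol v2 was fitted to ωB97M-V/def2-TZVPD, and a small network trained at this level on similar steps corrected energies and geometries alike. The atoms in motion are H5, C3 and C4, and in the drawing of the end C3 is an alkyl carbon on cobalt and C4 a methyl group. C4-H5 forms while Co5-H5 and Co5-C4 turn into an agostic contact. The drawing leaves several questions open. How does the alkene lie against the hydride? The alkene starts lined up with the bond from Co5 to H5. Where does P1 stand on Co5? At the start P1 stands opposite H5 on Co5, and at the end it still stands opposite H5. What becomes of H5 after the shift? At the end H5 and C4 are held by Co5 in an agostic contact, which the drawing omits. Which spin state applies? The complex was computed as a singlet at all three points. How many ligand arrangements enter? One arrangement of the ligands was computed. Did another part of the chain compete? No other reactive group of the molecule was examined. How far has the hydrogen travelled at the saddle? Co5-H5 passes from 1.47 Å through 1.49 Å in the transition state to 1.64 Å, and at the saddle point C4-H5 is 1.65 Å, in the product form 1.22 Å. Does Co5 keep its hold on C4? Co5-C4 is 2.16 Å in the reactant form, 2.11 Å in the transition state and 2.14 Å in the product form. What shape does the triangle of Co5, H5 and C4 take? At the transition state the angle Co5-H5-C4 comes to 84°. What happens to the alkene carbons? At the transition state C3-C4 stands at 1.40 Å; it is 1.37 Å in the reactant form and 1.47 Å in the product form, and Co5-C3 moves from 2.08 Å at the saddle point to 1.98 Å in the product form. How do the remaining ligands respond? Co5-C2 runs from 1.76 Å through 1.78 Å at the saddle point to 1.82 Å, and Co5-P1 moves from 2.22 Å in the reactant form to 2.20 Å at the saddle point and to 2.16 Å in the product form. The energies complete the walk. Energies are gas-phase electronic energy, measured from the starting minimum. The path crosses a saddle point 1.8 kcal/mol above the start. One initial conformer underlies the barrier. The second minimum sits 2.1 kcal/mol below the first. One barrier of the step, forward or back, is near the error of the method. Electronic energies include no zero-point energy, and a hydrogen moves in this step. Which carbon ends on cobalt was set by the drawing and not found by the calculation.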